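Which groups flank the reacting atoms in `[c:7]1c(c(=O)c(O)c(O)c(-c2ccc(C#N)cc2)c1)OC[CH:1]=[CH2:8]>>N#Cc1ccc(-c2c[c:7]3[CH2:8][CH:1]COc3c(=O)c(c2O)O)cc1`? C7 is a ring carbon that bears no hydrogen and carries the unpaired electron. One of its neighbours is a ring carbon with a hydrogen, and the other is the ring carbon that bears the allyloxy group. C8 is the terminal methylene of that allyl group. C1 is its inner alkene carbon, joined through a methylene group to the ether oxygen.

Which bonds have to change? One bond forms, C8-C7, and C8-C1 becomes single. In the product the unpaired electron sits on C1. The step is a closure of a six-membered ring by an aryl radical onto an allyl group.

How hard should this closure be? The forecaster reasoned that a highly reactive radical should add readily to a terminal carbon with no substituent. It expected a strongly exothermic step, since a strong carbon-carbon sigma bond would be gained at the cost of a pi bond. An early transition state should then come with the forming bond long. The forecaster argued that the short tether would add a penalty, and that the alkene would have to twist into place. It assumed that rotating the allyl group out of its preferred orientation would add a further cost.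

How long are the two bonds at the saddle point? The reactant has C8-C1 measuring 1.32 Å at the reactant end. The transition state shows a C8-C7 distance of 2.33 Å at the saddle, beside C8-C1 measuring 1.34 Å at the saddle point. The forecast of 2.30 Å for C8-C7 proved 0.03 Å too short. The product has C8-C7 of length 1.52 Å at the path's end, beside C8-C1 of length 1.49 Å at the product end of the path.

How high is the climb? OrbMol v2 (a neural network potential) gave both geometries and energies. Energies are gas-phase electronic energy, measured from the reactant-side minimum. The computation yields a barrier that comes to 7.9 kcal/mol. The blind forecast of 8.0 kcal/mol for the barrier lay 0.1 kcal/mol too high. The path began from a single starting conformer.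

Where does the step come out? The two structures lie apart by a -31.2 kcal/mol reaction energy from start to end of the path. The potential approximates ωB97M-V in def2-TZVPD.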